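In `COC/[CH:7]=[S+:1]/[O-:8].FC(F)(F)[C:4]#[CH:9]>>COC[C@H:7]1[S:1][O:8][CH:9]=[C:4]1C(F)(F)F`, the bonds to be made are C7-C4 and O8-C9, and no bond has to be broken outright. As drawn, from left to right, this step is a 1,3-dipolar cycloaddition of a sulfine (a thiocarbonyl oxide) to an alkyne. In the sulfine, C7 carries one hydrogen and a methoxymethyl group and is drawn doubly bonded to S1, and S1 carries O8 by a single bond. The formal charges of this molecule stand on two of its heteroatoms, positive on S1 and negative on O8. The three atoms C7, S1 and O8 form a chain with carbon at one end and oxygen at the other, and these two ends take up the new bonds. The second molecule is a terminal alkyne: C4 and C9 are joined by a triple bond, C4 carries the trifluoromethyl group, and C9 carries one hydrogen. As drawn, C4 pairs with C7 and C9 pairs with O8. C7-S1 drops to a single bond, and C4-C9 drops to a double bond. S1 and O8 stay joined by the single bond of the drawing. At the saddle point the reacting atoms form a ring of five atoms. The product is a neutral five-membered ring with its formal charges gone: C7 is now a stereocentre bearing hydrogen, the methoxymethyl group, S1 and C4, while the new ring double bond joins C4, with its trifluoromethyl group, to C9, with its hydrogen and O8. Counted from the separated molecules: electronic energies, gas phase, geometries from B3LYP-D3(BJ)/def2-SVP throughout. At B3LYP-D3(BJ)/def2-SVP this step's barrier is 4.1 kcal/mol, at ωB97M-V/def2-TZVP 15.9 kcal/mol: a move by +11.8 kcal/mol. Its class, 511 steps computed alike, has a median of +10.6 kcal/mol for that change, with eight of ten from +9.5 kcal/mol to +11.7 kcal/mol: this step lies over the upper end of that span. In eight of ten or more of these steps the class's median, added to the barrier at B3LYP-D3(BJ)/def2-SVP, gave the barrier at ωB97M-V/def2-TZVP to within 1.1 kcal/mol: on a next step of the class computed alike allow for that much. On this step itself 4.1 kcal/mol with the median added gives 14.7 kcal/mol, 1.2 kcal/mol from the 15.9 kcal/mol at ωB97M-V/def2-TZVP: outside that allowance.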